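The case is drawn as `Fc1cccc(COc2ccc(Nc3nc[n:9]c4sc(-c5ccccc5)cc34)cc2Cl)c1.C[CH2:2][Br:4]>>C[CH2:2][n+:9]1cnc(Nc2ccc(OCc3cccc(F)c3)c(Cl)c2)c2cc(-c3ccccc3)sc21.[Br-:4]`. On the substrate, N9 is a ring nitrogen of the six-membered ring, and as drawn it carries no substituent. Its two ring neighbours are a carbon bearing only hydrogen and a fusion carbon bearing the sulfur of the five-membered ring. The second ring nitrogen of the six-membered ring stands on the far side of that hydrogen-bearing carbon. The arylamino group stands on a different carbon of the six-membered ring, and the phenyl group stands on the five-membered ring, so neither group sits next to N9. On the bromoethane, C2 is the methylene carbon: it holds Br4, a methyl group and two hydrogens.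

The step drawn here, read from left to right, is a displacement of halide from an alkyl halide by the ring nitrogen of a pyridine-type heteroarene.

One bond forms, N9-C2, and one breaks, C2-Br4. In the product N9 bears a positive formal charge and carries an ethyl group, and bromide stands as the anion. Three questions are open from the drawing alone. How long are the two bonds at the saddle point, and how far has each changed there? How does N9 stand relative to Br4 about C2? Which partner gives up charge?

Geometry comes first. In the computed structures the bromoethane has a C2-Br4 distance of 1.96 Å at the reactant end of the path. The saddle point shows 1.93 Å for N9-C2 and 2.55 Å for C2-Br4 at the transition state. The ethyl group on N9 comes with an N9-C2 distance of 1.47 Å at the product end of the path.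

The degree of change is the next matter. By bond order is meant the Wiberg bond order from GFN2-xTB, by charge the GFN2-xTB charge, on the potential's geometries. This measure gives N9-C2 with a bond order of 0.37 at the transition state beside C2-Br4 with a bond order of 0.50. The arrangement about C2 is given by an angle N9-C2-Br4 of 164° at the transition state. As for the charge, the substrate has given up charge at the transition state, and the bromoethane has taken up charge at the transition state.

How high, then, is the barrier? Unless something else is named, an energy here is an electronic energy from OrbMol v2 in the gas phase and a barrier is counted from the complex of the two partners. OrbMol v2, a neural network potential taught on ωB97M-V/def2-TZVPD results, gave the structures and energies; only one starting conformer was followed. The calculation gives a 33.8 kcal/mol barrier for this step.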